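Here is the step on our board: `COC(=O)[N:5]=[N+:6]=[N-:4].Fc1ccc([C:1]#[CH:2])cc1>>COC(=O)[n:5]1[n:6][n:4][cH:2][c:1]1-c1ccc(F)cc1`. The forecaster reasoned right away that the ester group on N5 would pull electron density out of the azide. The forecaster inferred that this would lower the azide's empty orbitals and make N4 the more electrophilic end of the dipole. On the other side, the fluorophenyl group on C1 should conjugate with the triple bond and put the larger coefficient of the filled pi orbital on C2. The forecaster concluded that the dominant interaction would be N4 attacking C2. It expected that N4-C2 would be the shorter bond at the saddle point, and that N5-C1 would be noticeably longer.

For the barrier, the forecaster reasoned that the alkyne would have to bend and the azide would have to lose its linearity before the new bonds pay back. An electron-poor azide paired with a mildly electron-rich aryl alkyne should help somewhat, while the ester and the aryl ring on neighbouring atoms should cost a little. The forecaster judged that these terms would fix one figure for the electronic barrier. The forecaster pictured both fragments clearly bent toward the ring geometry, and it concluded that the transition state would be central.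

Now let us go back to the drawing and then to the calculation.

The step drawn here, read from left to right, is a 1,3-dipolar cycloaddition of an azide to an alkyne.

Partner A is `COC(=O)[N:5]=[N+:6]=[N-:4]`, which bears N4, N5 and N6, and partner B is `[CH:2]#[C:1]c1ccc(F)cc1`, which bears C1 and C2. The ester group stands on N5, and the fluorophenyl ring stands on C1. The product is drawn with a five-membered ring. Two bonds form, N5-C1 and N4-C2.

We begin with the geometry. The optimised structure has N4-C2 measuring 2.06 Å at the transition state. The forecast of 2.15 Å for N4-C2 is 0.09 Å longer than the calculated value and counts as a hit. The other new bond appears in the calculation with N5-C1 measuring 2.31 Å. The forecast of 2.30 Å for N5-C1 is 0.01 Å shorter than the calculated value and counts as a hit. For scale, we write beside these N5-C1 measuring 1.38 Å at the product end of the path and N4-C2 measuring 1.37 Å.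

Charges are IAO charges and bond orders are Wiberg bond orders in the IAO basis, at B3LYP-D3(BJ)/def2-SVP. Now, how far have the bonds come? For the new bonds we read an N5-C1 bond order of 0.21 at the transition state and an N4-C2 bond order of 0.36. Inside each partner we see an N6-N4 bond order of 2.13 and a C1-C2 bond order of 2.48. N5-C1 stands at 17% of its change in bond order, and N4-C2 stands at 28% of its change in bond order. On average the two forming bonds stand at 22% of their change in bond order. We also note a synchronicity of 0.77 at the transition state. Along the path the bonds change in one stage. Concerning the position of the transition state, the blind forecast that the transition state would be central does not hold: the transition state is early.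

That leaves the energies. The setting, unless another is named: electronic energy, ωB97M-V/def2-TZVP//B3LYP-D3(BJ)/def2-SVP, the gas phase, with a barrier measured from the separated molecules. Across the whole step we have a reaction energy of -63.1 kcal/mol in electronic energy between the separate, relaxed molecules of the two sides at ωB97M-V/def2-TZVP//B3LYP-D3(BJ)/def2-SVP in the gas phase. The climb comes out as a 20.9 kcal/mol barrier in electronic energy above the separated molecules at ωB97M-V/def2-TZVP//B3LYP-D3(BJ)/def2-SVP in the gas phase. The blind forecast of 24.0 kcal/mol for the barrier in electronic energy above the separated molecules at ωB97M-V/def2-TZVP//B3LYP-D3(BJ)/def2-SVP in the gas phase lies 3.1 kcal/mol over the calculated value.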